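`[CH2:7]=[N+:5]=[N-:8].CCS(=O)(=O)[C:4]#[N:2]>>CCS(=O)(=O)[C:4]1=[N:2][N:8]=[N:5][CH2:7]1`

`CC(=O)[CH:7]=[N+:5]=[N-:8].CCS(=O)(=O)[C:4]#[N:2]>>CCS(=O)(=O)[C:4]1=[N:2][N:8]=[N:5][C@H:7]1C(C)=O`

The pair shown is made of two reactions of a single class: from left to right as drawn, a 1,3-dipolar cycloaddition of a diazo compound to a cyano group each time.

Same in the hydrogen member and the acetyl member: the cyano compound on the left-hand side, with its ethylsulfonyl group on C4 and the triple bond C4-N2, and the chain C7, N5, N8 of the diazo compound, where C7-N5 is a double bond and the formal charges are plus on N5 and minus on N8. Each left-hand side is two separate molecules. Each right-hand side is one molecule, a five-membered ring running C4, N2, N8, N5, C7 and back to C4, with no formal charges. Two bonds are new on the right: C7-C4 and N8-N2. No bond is gone outright. C7-N5 drops to a single bond, and C4-N2 is a double bond in the ring.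

The one group that differs is on C7. In the hydrogen member, C7 carries two hydrogens on both sides. In the acetyl member, an acetyl group stands in place of one of them, its carbonyl carbon bonded directly to C7. That puts the group on an atom whose bonds change: on the left at the carbon end of the diazo chain, on the right at the ring carbon between C4 and N5.

The level B3LYP-D3(BJ)/def2-SVP and the gas phase are common to the four reaction energies; both reaction energies are defined alike: the difference between the separate, relaxed molecules of the two sides, with the left-hand side subtracted; the structures of reactants and products were optimised once, at B3LYP-D3(BJ)/def2-SVP, and their harmonic frequencies come from that level too; lower means further towards the negative; at 1.0 kcal/mol or less apart, two reaction energies are too close to call; free energy is meant at 298.15 K, with each molecule as an ideal gas at 1 atm; both reactions join two molecules into one; the entropy lost with the free motion of two molecules enters only the free energy, with a plus sign.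

In electronic energy the reaction energy of the hydrogen member is -22.9 kcal/mol and that of the acetyl member -14.2 kcal/mol: a difference of 8.7 kcal/mol, and the hydrogen member lies lower.

Taken in free energy, the reaction energy is -6.4 kcal/mol in the hydrogen member's case and 3.2 kcal/mol in the acetyl member's: a difference of 9.6 kcal/mol, and the hydrogen member lies lower.

On paper, the acetyl member's reaction forwards and the hydrogen member's backwards add up to an exchange, whose energy is the acetyl member's reaction energy less the hydrogen member's.

As the kind of energy changes, the hydrogen member's reaction energy shifts by +16.5 kcal/mol, the acetyl member's by +17.4 kcal/mol; with its sign, the difference is +8.7 kcal/mol before and +9.6 kcal/mol after the change, 0.9 kcal/mol apart.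

In this class, where 47 pairs of 39 reactions are counted, 0.5 kcal/mol is the median size of a difference's change, 17.2 kcal/mol that of a reaction energy's shift; in eight pairs out of ten the change is 1.3 kcal/mol or less; for the 38 pairs that can be ranked in electronic energy, the ranking in free energy is the same in 29, reversed in none and too close to call in 9; this pair is part of that count.

If the pair is a new one of this class, take the difference in free energy to be its value in electronic energy: within 1.3 kcal/mol of that value eight times out of ten; in 29 of the 38 ranked pairs the lower member stays the same; single reaction energies are shifted at least twice as much, 17.2 kcal/mol against 0.5 kcal/mol in the median; what is measured is the change of the kind of energy, not the error of the harmonic treatment.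

For this pair the rule is off by 0.9 kcal/mol, a miss within the 1.3 kcal/mol that covers eight pairs in ten; the ranking is the same both times: the hydrogen member lies lower in electronic energy and in free energy.

How often such an estimate holds was counted on some computed cases of the class; for further cases it may hold less often.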